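`CCC[C:5](CCC)=[O+:9][O-:8]`

Can you take me through this step, starting from its structures and ending at its energies?

Two propyl groups sit on C5 in the step as drawn: `CCC[C:5](CCC)=[O+:9][O-:8]>>CCC[C:5]1(CCC)[O:9][O:8]1`. The step drawn here, read from left to right, is a closure of a carbonyl oxide to a dioxirane. Both propyl groups join C5 through a methylene end, so the carbon at the reacting centre bears no hydrogen. On the reactant side stands one open-chain molecule: C5 is doubly bonded to O9, O9 is singly bonded to O8, O9 carries a formal positive charge and O8 a formal negative charge. On the product side stands one molecule too, a three-membered ring of C5, O9 and O8 with no formal charge on any atom. The new bond is C5-O8, which forms between the carbon and the terminal oxygen and closes the ring. C5-O9 drops to a single bond. No pair of atoms bonded on the reactant side comes apart.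

The two reaction energies told here are taken between the reactant and the product, each at its lowest located minimum, as the product side's energy less the reactant side's; throughout this class one molecule becomes another; geometries, harmonic frequencies and energies are all computed at B3LYP-D3(BJ)/def2-SVP in the gas phase. A correction of +0.3 kcal/mol leads from this step's reaction energy of -18.9 kcal/mol in electronic energy to -18.6 kcal/mol with zero-point energy. The correction is a change in zero-point energy, the energy that every vibration keeps even at absolute zero: as many molecules leave as entered, and what changes is how stiff the vibrations are. For the 17,607 computed steps of whatever class in which one molecule becomes another, the largest with 26 non-hydrogen atoms, the corrections centre on a median of 0.0 kcal/mol, with four in five between -0.9 kcal/mol and +1.9 kcal/mol; so the rule by the count of molecules reads, for a step of no known class: its electronic reaction energy unchanged, with 1.9 kcal/mol as the margin. The 32 steps counted for this class have their median correction at +0.6 kcal/mol, and four in five of the corrections lie between +0.3 kcal/mol and +0.8 kcal/mol; this step's own correction lies at the lower end of that range. The class's own rule puts the reaction energy with zero-point energy of a further step of the class at its electronic reaction energy plus 0.6 kcal/mol, margin 0.3 kcal/mol, and at least four in five of the counted corrections lie that near the median; such a margin covers the correction alone and says nothing of how accurate either reaction energy is. Worked on this step, the rule by the count of molecules keeps -18.9 kcal/mol; the calculation has -18.6 kcal/mol; the two lie 0.3 kcal/mol apart, inside the count's margin of 1.9 kcal/mol. With the class known, -18.9 kcal/mol plus 0.6 kcal/mol comes to -18.3 kcal/mol, which leaves 0.3 kcal/mol to the computed -18.6 kcal/mol, inside the class's margin of 0.3 kcal/mol; on this step neither rule is the closer.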